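Student: If one saddle point can be quoted with several barriers, which number is the barrier of this step?

Tutor: Start with the bonds in `CO[C:5](=[CH2:8])[CH-:7][N+:9]#[C:2]c1cc(F)cc(F)c1>>CO[C:5]1=[CH:7][N:9]=[C:2](c2cc(F)cc(F)c2)[CH2:8]1`. C2-C8 is the one new bond, and it forms between C2, the carbon that carries the difluorophenyl ring, and the methylene end C8. No bond breaks outright. The remaining changes are changes of order: C2-N9 drops from a triple to a double bond, C5-C8 drops to a single bond, and C7-C5 rises to a double bond. The formal charges on C7 and N9 are gone in the product. The methoxy group stays on C5 throughout. The open chain of the reactant becomes a five-membered ring.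

The step drawn here, read from left to right, is a 1,5-electrocyclisation of a C-vinyl nitrile ylide.

Three questions are open now. From which structure is the climb counted? What becomes of it when the method changes while the geometries stay put? And does a continuum medium move it?

Any energy needs its terms: the setting, unless another is named: electronic energy, ωB97M-V/def2-TZVP//B3LYP-D3(BJ)/def2-SVP, the gas phase, with a barrier measured from the reactant at its lowest located minimum. The step has an 11.2 kcal/mol barrier at ωB97M-V/def2-TZVP//B3LYP-D3(BJ)/def2-SVP in the gas phase, in electronic energy, above the reactant at its lowest located minimum.

Now the starting point. The end of the path is a minimum too, and a count can begin from there. That count yields an 11.0 kcal/mol barrier at ωB97M-V/def2-TZVP//B3LYP-D3(BJ)/def2-SVP in the gas phase, in electronic energy, above the minimum at the reactant end of the path.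

Next, keep the geometries and change the method. One set of structures, the saddle point and the minima on both sides as optimised at B3LYP-D3(BJ)/def2-SVP, gives a barrier in electronic energy above the reactant at its lowest located minimum in the gas phase of 12.3 kcal/mol at B3LYP-D3(BJ)/def2-SVP, 12.1 kcal/mol at B3LYP-D3(BJ)/def2-TZVP, 12.7 kcal/mol at M06-2X/6-31G(d) and 11.2 kcal/mol at ωB97M-V/def2-TZVP. Each of the two remaining methods can also be held against the level of the geometry. Set against B3LYP-D3(BJ)/def2-SVP, B3LYP-D3(BJ)/def2-TZVP//B3LYP-D3(BJ)/def2-SVP moves the barrier, counted from the reactant at its lowest located minimum, by 0.2 kcal/mol: the two values count as about the same; both barriers are in electronic energy in the gas phase. For the second of them, set against B3LYP-D3(BJ)/def2-SVP, M06-2X/6-31G(d)//B3LYP-D3(BJ)/def2-SVP moves the barrier, counted from the reactant at its lowest located minimum, by 0.4 kcal/mol: the two values count as about the same; both barriers are in electronic energy in the gas phase.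

Last comes the medium, with two solvents and two continuum models for each. Beginning with the polar one, at B3LYP-D3(BJ)/def2-SVP, in electronic energy, a conductor-like polarizable continuum model of acetonitrile in place of the gas phase moves the barrier, counted from the reactant at its lowest located minimum, by 0.4 kcal/mol: the two values count as about the same. Its second model gives a further entry: at B3LYP-D3(BJ)/def2-SVP, in electronic energy, the SMD (solvation model based on density) continuum model of acetonitrile in place of the gas phase moves the barrier, counted from the reactant at its lowest located minimum, by 0.3 kcal/mol: the two values count as about the same. Turning to the other solvent, at B3LYP-D3(BJ)/def2-SVP, in electronic energy, a conductor-like polarizable continuum model of toluene in place of the gas phase moves the barrier, counted from the reactant at its lowest located minimum, by 0.2 kcal/mol: the two values count as about the same. With its second model, at B3LYP-D3(BJ)/def2-SVP, in electronic energy, the SMD (solvation model based on density) continuum model of toluene in place of the gas phase moves the barrier, counted from the reactant at its lowest located minimum, by 0.3 kcal/mol: the two values count as about the same.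

Where does the step lead? It ends at the ring `CO[C:5]1=[CH:7][N:9]=[C:2](c2cc(F)cc(F)c2)[CH2:8]1`, with C2-C8 in place. The step has a -46.5 kcal/mol reaction energy at ωB97M-V/def2-TZVP//B3LYP-D3(BJ)/def2-SVP in the gas phase, in electronic energy, between the minima at the two ends of the path. The same minima show a -40.7 kcal/mol reaction energy at B3LYP-D3(BJ)/def2-SVP in the gas phase, in electronic energy, between the minima at the two ends of the path.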